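`CC[N+:1](=[CH2:2])[O-:5].c1coc(C[C:9]#[CH:6])n1>>CC[N:1]1[CH2:2][CH:6]=[C:9](Cc2ncco2)[O:5]1`

`CC[N+:1](=[CH2:2])[O-:5].COCC[C:9]#[CH:6]>>CC[N:1]1[CH2:2][CH:6]=[C:9](CCOC)[O:5]1`

Read from left to right, both reactions drawn here are of one class: each is a 1,3-dipolar cycloaddition of a nitrone to an alkyne.

The oxazol-2-yl member and the methoxymethyl member start from the same nitrone, `[CH2:2]=[N+:1]([O-:5])CC`. Its N1 carries an ethyl group and the formal positive charge, O5 on N1 carries the formal negative charge, and N1 is double-bonded to the methylene carbon C2. Each partner is a terminal alkyne, with a hydrogen on C6 and a carbon chain on C9. In both reactions two bonds form, C2-C6 and O5-C9. The C2-N1 bond drops to a single bond, and C6-C9, a triple bond in the alkyne, is a double bond in the product. The one change lies in the chain on C9. In both alkynes C9 bears a methylene carbon, and that carbon carries the varied group: in the oxazol-2-yl member a ring of five atoms holding oxygen and nitrogen, joined through the carbon between them, and in the methoxymethyl member an open chain. The group therefore sits one carbon away from C9, on no atom that forms a bond. The products are neutral five-membered rings running N1, C2, C6, C9, O5, with the ethyl group on N1 and the chain on C9.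

Each structure is the one optimised at B3LYP-D3(BJ)/def2-SVP, whatever the level of its energy; which barrier is the lower is said only for gaps over 1.0 kcal/mol; the zero of both barriers is the separated molecules; the kind of energy and the medium stay the same throughout: electronic energy, in the gas phase.

At B3LYP/def2-SVP the calculation gives 13.8 kcal/mol for the oxazol-2-yl member and 15.5 kcal/mol for the methoxymethyl member, a gap of 1.7 kcal/mol with the oxazol-2-yl member as the lower.

At B3LYP-D3(BJ)/def2-SVP, the oxazol-2-yl member has a barrier of 5.3 kcal/mol and the methoxymethyl member one of 8.9 kcal/mol; between the two lies a gap of 3.6 kcal/mol, the oxazol-2-yl member being the lower.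

With the change of level the oxazol-2-yl member's barrier moves by -8.5 kcal/mol and the methoxymethyl member's by -6.6 kcal/mol; the methoxymethyl member's barrier less the oxazol-2-yl member's makes a gap of +1.7 kcal/mol before the change and of +3.6 kcal/mol after, a move of 1.9 kcal/mol.

With 266 pairs of 274 reactions of this class counted, barriers move by 7.4 kcal/mol in the median, gaps by 0.6 kcal/mol, each taken without its sign; in eight of ten pairs the gap moves by 1.1 kcal/mol at most; where the gap is called at B3LYP/def2-SVP, in 181 pairs, the order holds at B3LYP-D3(BJ)/def2-SVP in 157, turns in 2 and is too close to call in 22; the count takes in this pair too.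

With a further pair of the class in view, the estimate of the gap at B3LYP-D3(BJ)/def2-SVP is the gap at B3LYP/def2-SVP, to within 1.1 kcal/mol in eight cases of ten; a single barrier is another matter: its median move, 7.4 kcal/mol, is at least twice the gap's, 0.6 kcal/mol; these numbers leave aside how near either level comes to the truth.

Here the gap moves by 1.9 kcal/mol, which is beyond the allowance of 1.1 kcal/mol; the order of the two holds, with the oxazol-2-yl member the lower at B3LYP/def2-SVP as at B3LYP-D3(BJ)/def2-SVP.

How often such an estimate holds was counted on some computed cases of the class; for further cases it may hold less often.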